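`CC(C)(C)OC(=O)[CH:4]=[N+:3]=[N-:2].Cl[C:7]#[CH:8]`

C4 of `CC(C)(C)OC(=O)[CH:4]=[N+:3]=[N-:2]` carries one hydrogen and the tert-butyl ester group, N3 sits in the middle with a formal plus charge, and N2 is the terminal nitrogen with a formal minus charge. In the partner, `Cl[C:7]#[CH:8]`, a triple bond joins C7, which carries the chlorine, to C8, which carries a hydrogen. The two ends of the diazo unit, C4 and N2, have to bond to the two alkyne carbons, and there are two ways to line that up.

One way is the substituted carbon at nitrogen path: C4-C8 forms and N2-C7 forms, giving `CC(C)(C)OC(=O)[C@@H:4]1[CH:8]=[C:7](Cl)[N:2]=[N:3]1`, where the chlorine-bearing C7 is bonded to N2. The other is the substituted carbon at carbon path: C4-C7 forms and N2-C8 forms, giving `CC(C)(C)OC(=O)[C@H:4]1[N:3]=[N:2][CH:8]=[C:7]1Cl`, where the ester-bearing C4 is bonded directly to the chlorine-bearing C7. In both, C4-N3 drops to a single bond and the carbon-carbon triple bond ends up double, inside a ring of five atoms. In both transition states, the ester carbonyl group is s-trans to the reacting C4-N3 double bond.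

Now the forecast from the structures alone. The forecaster reasoned that the ester would leave C4 as the more nucleophilic end of the diazo unit and N2 as the less nucleophilic end. It reasoned that the lone pairs of chlorine would push the empty orbital of the alkyne toward C8, a premise that is probably mistaken, as lone-pair donation tends to push the filled orbital toward C8 and the empty one toward C7. From that premise, the forecaster argued that the best orbital match would pair C4 with C8 and N2 with C7. It thought that the other pairing would put the ester group and the chlorine on neighbouring ring atoms and that this would cost extra energy. The forecaster expected that the substituted carbon at nitrogen path would have the lower barrier.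

Now the energies. What follows is electronic energy at ωB97M-V/def2-TZVP on geometries from B3LYP-D3(BJ)/def2-SVP in the gas phase wherever nothing else is named, with each barrier counted from the separated molecules. The blind forecast that the substituted carbon at nitrogen path would have the lower barrier does not hold: the barrier in electronic energy above the separated molecules at ωB97M-V/def2-TZVP//B3LYP-D3(BJ)/def2-SVP in the gas phase on the substituted carbon at carbon path, 19.3 kcal/mol, and that on the substituted carbon at nitrogen path, 18.7 kcal/mol, are about the same.

Next, a look inside the two saddle points. Bond orders are Wiberg bond orders in the IAO basis, at B3LYP-D3(BJ)/def2-SVP. Start with the pairing of C4 with C8 and N2 with C7. C4-C8 has made 30% of its change in bond order at the transition state of the substituted carbon at nitrogen path, and N2-C7 has made 23% of its change in bond order. Now the rival pairing, C4 with C7 and N2 with C8. C4-C7 has made 30% of its change in bond order at the transition state of the substituted carbon at carbon path, and N2-C8 has made 25% of its change in bond order.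

Where do these saddle points stand on the way from the separate molecules to the ring? The transition state is early in both paths. Set side by side, the two paths are about the same in the mean share of their change in bond order that the two forming bonds have made and the synchronicity, all at the transition state.

Back to the gap between the two barriers. The barrier in electronic energy above the separated molecules at ωB97M-V/def2-TZVP//B3LYP-D3(BJ)/def2-SVP in the gas phase of the substituted carbon at nitrogen path and that of the substituted carbon at carbon path lie 0.6 kcal/mol apart, which counts as about the same. The substituted carbon at nitrogen path and the substituted carbon at carbon path lie too close to name a winner.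

Then the two ring products. The reaction energy in electronic energy between the separate, relaxed molecules of the two sides at ωB97M-V/def2-TZVP//B3LYP-D3(BJ)/def2-SVP in the gas phase on the substituted carbon at carbon path, -53.0 kcal/mol, and that on the substituted carbon at nitrogen path, -53.5 kcal/mol, are about the same.

Last comes the check on the method behind the geometries. The barrier in electronic energy above the separated molecules at B3LYP-D3(BJ)/def2-SVP in the gas phase on the substituted carbon at carbon path, 15.2 kcal/mol, and that on the substituted carbon at nitrogen path, 15.3 kcal/mol, are about the same.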